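The bonds to settle in `CC(C)C/[C:6](=[CH:10]/[CH-:2][N+:8]#[C:1]C)[CH3:9]>>CC(C)C[C:6](/[CH:10]=[CH:2]\[N:8]=[CH:1]\C)=[CH2:9]` are H9-C1, which forms, and H9-C9, which breaks. Read the left side with me. C9 is a methyl carbon on C6, and C6 also bears an isobutyl group. C6 is double-bonded to C10, C10 is joined to C2, and C2 is joined to N8. N8 carries a formal positive charge, C2 carries a formal negative one, and N8 is triple-bonded to C1, which bears a methyl group of its own. Walk along the chain from C9 through C6, C10, C2 and N8 to C1 and you count six atoms, with H9 leaving one end and arriving at the other. What else has to change? C9-C6 rises to a double bond, C6-C10 drops to a single bond and C10-C2 rises to a double bond. The triple bond to N8 ends up as a double bond, and the product carries no formal charges.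

As drawn, from left to right, this step is a [1,6] shift of hydrogen from a methyl group, cis to the dipole on the far carbon of the vinyl group, to the nitrile carbon of a C-vinyl nitrile ylide, giving a 2-azatriene.

So what do you want to know about this step? How high is the barrier? From which point do you count it? Does the number stay put when you change the level of theory on the same geometries? And where does the step end?

You have to fix what a number means before you quote one. Unless the sentence names something else, read every energy as electronic energy at ωB97M-V/def2-TZVP on geometries from B3LYP-D3(BJ)/def2-SVP in the gas phase and every barrier as measured from the reactant at its lowest located minimum. On that convention the calculation gives this hydrogen shift a barrier that comes to 15.1 kcal/mol above the reactant at its lowest located minimum, in electronic energy at ωB97M-V/def2-TZVP//B3LYP-D3(BJ)/def2-SVP in the gas phase.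

Is that the barrier, then? It depends on where you start the count. Start from the minimum at the reactant end and you have a barrier that comes to 13.6 kcal/mol above the minimum at the reactant end of the path, in electronic energy at ωB97M-V/def2-TZVP//B3LYP-D3(BJ)/def2-SVP in the gas phase.

Now leave the geometries alone and change only the level at which their energies are taken. What does each level give? The barrier in electronic energy above the reactant at its lowest located minimum in the gas phase, always with the saddle point and the minima on both sides as optimised at B3LYP-D3(BJ)/def2-SVP, comes to 12.8 kcal/mol at B3LYP-D3(BJ)/def2-SVP, 16.1 kcal/mol at B3LYP/6-31G(d), 12.7 kcal/mol at B3LYP-D3(BJ)/6-31G(d), 14.5 kcal/mol at M06-2X/6-31G(d) and 15.1 kcal/mol at ωB97M-V/def2-TZVP.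

Take the level that produced the geometries as your reference. How far does the count move from there? From B3LYP-D3(BJ)/def2-SVP to B3LYP/6-31G(d)//B3LYP-D3(BJ)/def2-SVP the barrier, counted from the reactant at its lowest located minimum, rises by 3.3 kcal/mol; both barriers are in electronic energy in the gas phase. And if only the basis set changes? From B3LYP-D3(BJ)/def2-SVP to B3LYP-D3(BJ)/6-31G(d)//B3LYP-D3(BJ)/def2-SVP the barrier, counted from the reactant at its lowest located minimum, moves by 0.1 kcal/mol: the two values count as about the same; both barriers are in electronic energy in the gas phase. And with another functional on that same basis set? From B3LYP-D3(BJ)/def2-SVP to M06-2X/6-31G(d)//B3LYP-D3(BJ)/def2-SVP the barrier, counted from the reactant at its lowest located minimum, rises by 1.7 kcal/mol; both barriers are in electronic energy in the gas phase.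

One question remains: where does the step lead? The step has a reaction energy that comes to -23.2 kcal/mol between the minima at the two ends of the path, in electronic energy at ωB97M-V/def2-TZVP//B3LYP-D3(BJ)/def2-SVP in the gas phase. It also has a reaction energy that comes to -17.4 kcal/mol between the minima at the two ends of the path, in electronic energy at B3LYP-D3(BJ)/def2-SVP in the gas phase.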